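`C[C@@H](O)[C@@H:9]1[O:3][CH2:6]1`

Two bonds have to break and one has to form. C9-H9 breaks and C9-C6 breaks, and C6-H9 forms. The starting material is the epoxy alcohol `C[C@@H](O)[C@@H:9]1[O:3][CH2:6]1`, where C9, O3 and C6 make up the small ring and C9 also carries H9 and the side chain with the hydroxyl group. In the product `C[C@@H](O)[C-:9]=[O+:3][CH3:6]` the ring is gone. C6 has taken up H9 and is now a methyl group on O3, and C9 is left with two neighbours only, O3 and the side-chain carbon. As drawn, C9 bears a negative formal charge and O3 a positive one, and C9-O3 rises to a double bond. The whole change reads `C[C@@H](O)[C@@H:9]1[O:3][CH2:6]1>>C[C@@H](O)[C-:9]=[O+:3][CH3:6]`.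

At the saddle point the reacting atoms form a ring of three atoms. H9 has to travel from one carbon to the next while the link between those two carbons is given up.

A synthetic chemist wants one thing from such a result: how high is the hill, and how far does that figure depend on the method chosen? The saddle point and the minima on both sides were optimised at one method only, and the other methods were then applied as single points on those structures. For the conventions, the level is B3LYP-D3(BJ)/def2-SVP in the gas phase and the energies are given in electronic energy, unless something else is named; a barrier is counted from the minimum at the reactant end of the path. For the geometry's own method the calculation gives a barrier of 77.8 kcal/mol in electronic energy above the minimum at the reactant end of the path at B3LYP-D3(BJ)/def2-SVP in the gas phase.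

What do the other three methods make of the same climb? Leaving the dispersion term out, the calculation gives a barrier of 78.2 kcal/mol in electronic energy above the minimum at the reactant end of the path at B3LYP/def2-SVP//B3LYP-D3(BJ)/def2-SVP in the gas phase. The next functional, with its own basis set, yields a barrier of 77.6 kcal/mol in electronic energy above the minimum at the reactant end of the path at M06-2X/def2-TZVP//B3LYP-D3(BJ)/def2-SVP in the gas phase. The third functional yields a barrier of 76.0 kcal/mol in electronic energy above the minimum at the reactant end of the path at ωB97M-V/def2-TZVP//B3LYP-D3(BJ)/def2-SVP in the gas phase.

Where does the product end up against the epoxide? The geometry's own method gives a reaction energy of 41.9 kcal/mol in electronic energy between the minima at the two ends of the path at B3LYP-D3(BJ)/def2-SVP in the gas phase. The first of the single points gives a reaction energy of 42.3 kcal/mol in electronic energy between the minima at the two ends of the path at B3LYP/def2-SVP//B3LYP-D3(BJ)/def2-SVP in the gas phase. The second gives a reaction energy of 45.0 kcal/mol in electronic energy between the minima at the two ends of the path at M06-2X/def2-TZVP//B3LYP-D3(BJ)/def2-SVP in the gas phase. The third gives a reaction energy of 42.6 kcal/mol in electronic energy between the minima at the two ends of the path at ωB97M-V/def2-TZVP//B3LYP-D3(BJ)/def2-SVP in the gas phase.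

How does each barrier stand against that of the geometry's own method? By the calculation, going from B3LYP-D3(BJ)/def2-SVP to B3LYP/def2-SVP//B3LYP-D3(BJ)/def2-SVP, in electronic energy in the gas phase, moves the barrier, counted from the minimum at the reactant end of the path, by 0.3 kcal/mol, which counts as about the same. In the same way, going from B3LYP-D3(BJ)/def2-SVP to M06-2X/def2-TZVP//B3LYP-D3(BJ)/def2-SVP, in electronic energy in the gas phase, moves the barrier, counted from the minimum at the reactant end of the path, by 0.3 kcal/mol, which counts as about the same. Finally, going from B3LYP-D3(BJ)/def2-SVP to ωB97M-V/def2-TZVP//B3LYP-D3(BJ)/def2-SVP, in electronic energy in the gas phase, lowers the barrier, counted from the minimum at the reactant end of the path, by 1.8 kcal/mol.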